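Begin with what the forecaster could see: the structures, the bonds that change, the level and the medium. It could see no computed number. Here is what you both get to look at: `C1N(c2c(F)cccc2)CCN(c2c3c(ncc2C#N)[c:6]([cH:1]c(c3)F)[O:7][C:3](C)(C)[CH:2]=[CH2:8])C1>>c1(N2CCN(CC2)c2c(F)cccc2)c2c(ncc1C#N)[C:6]([C@@H:1](C(F)=C2)[CH2:8][CH:2]=[C:3](C)C)=[O:7]`. What happens here is a Claisen shift of an allyl aryl ether.

Read the left side first. O7 links the ring carbon C6 to C3, and C3 carries two methyl groups and the vinyl group made of C2 and C8. C1 is the ring carbon beside C6, and it bears a hydrogen. On the right, C8-C1 forms and C3-O7 breaks. O7 sits on C6 as a carbonyl oxygen, C2-C3 turns into a double bond, and C8-C2 drops to a single bond.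

What would somebody with no computer say about the barrier? The forecaster reasoned that the ring holding C1 and C6 would be disrupted in the product, and that this would cost energy. It expected three things to ease that cost. The two methyl groups on C3 should stabilize the charge and radical character of a stretching carbon-oxygen bond. Only one ring of the fused pair should be disrupted. The cyano group and the ring nitrogen should make the aryloxy fragment a better leaving group. The fluorine next to C1 should matter only slightly, and the piperazine should be too remote to count.

And the two bond lengths? The forecaster pictured early cleavage at the tertiary centre, so it expected a well-stretched C3-O7. It also expected C8-C1 to be long, since the step would have to disrupt the ring.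

Now you can open the calculation. Both energies and geometries were obtained with OrbMol v2, a neural network potential. Numbers mean gas-phase electronic energy, counted from the minimum at the start of the path, save where noted.

How high is the barrier? The step costs a 29.5 kcal/mol barrier. The blind forecast of 28.0 kcal/mol for the barrier was 1.5 kcal/mol too low. For the step as a whole, you get a reaction energy of 1.2 kcal/mol, between the minima at either end. The path began from a single initial conformer.

Next come the bonds. Bond orders are of Wiberg's kind, computed with GFN2-xTB. The allyl unit shows a C2-C3 bond order of 1.38 at the saddle point and a C8-C2 bond order of 1.52. On the ring side you find a C6-C1 bond order of 1.24 and an O7-C6 bond order of 1.48. The bond that forms and the bond that breaks carry a C8-C1 bond order of 0.31 and a C3-O7 bond order of 0.26.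

What about the distances themselves? The ether link shows C3-O7 at 1.46 Å at the path's reactant end and C3-O7 at 2.11 Å at the saddle point. The forecast of 2.35 Å for C3-O7 was 0.24 Å too long. The new bond shows C8-C1 of length 1.56 Å at the end of the path and C8-C1 at 2.21 Å at the saddle. The guess of 2.45 Å for C8-C1 turned out 0.24 Å too long. The potential was built to copy ωB97M-V with def2-TZVPD. The energy of the saddle point was lowered by three tenths of a kcal/mol, to agree with DFT on like steps.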